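Start with the drawings. The methyl member is `C/[CH:1]=[CH:6]/[CH:2]=[CH2:8].O=C1OC(=O)[CH:5]=[CH:3]1>>C[C@@H:1]1[CH:6]=[CH:2][CH2:8][C@@H:3]2C(=O)OC(=O)[C@H:5]12`, and the methylsulfonyl member is `CS(=O)(=O)/[CH:1]=[CH:6]/[CH:2]=[CH2:8].O=C1OC(=O)[CH:5]=[CH:3]1>>CS(=O)(=O)[C@H:1]1[CH:6]=[CH:2][CH2:8][C@H:3]2C(=O)OC(=O)[C@@H:5]12`. Both use the same anhydride, `O=C1[CH:3]=[CH:5]C(=O)O1`, and both dienes end in a bare methylene at C8. The other diene end, C1, carries the group that varies. That puts the change directly on an atom that gains a bond. In one member C1 bears a plain methyl group. In the other it is joined to a sulfur that also bears two oxygens and a methyl group. Two bonds form, C8-C3 and C1-C5, and a six-membered ring closes. C2-C6 gains double-bond character in the same step, while C1-C6, C2-C8 and C3-C5 drop to single bonds.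

The forecaster reasoned that the two carbonyl groups on the anhydride's double bond would make it draw electrons from the diene. It reasoned that a methyl group on C1 would raise the diene's filled orbital and strengthen that donation. It argued that the methylsulfonyl group would pull density out of the diene and leave two acceptors paired. It expected the tetrahedral sulfur group to get in the way during the approach of C1 to C5. The forecaster concluded that both effects would push the same way and that the methyl member would have the lower barrier.

What follows is electronic energy at ωB97M-V/def2-TZVP on geometries from B3LYP-D3(BJ)/def2-SVP in the gas phase wherever nothing else is named, with each barrier counted from the separated molecules. The blind forecast that the methyl member would have the lower barrier holds: the barrier in electronic energy above the separated molecules at ωB97M-V/def2-TZVP//B3LYP-D3(BJ)/def2-SVP in the gas phase for the methylsulfonyl member, 14.8 kcal/mol, is higher than that for the methyl member, 11.1 kcal/mol. In the calculation, the barrier in electronic energy above the separated molecules at ωB97M-V/def2-TZVP//B3LYP-D3(BJ)/def2-SVP in the gas phase of the methylsulfonyl member lies 3.7 kcal/mol above that of the methyl member. On that gap, the blind forecast of 5.0 kcal/mol for the gap by which the methyl member would lie below the other, both barriers taken in electronic energy above the separated molecules at ωB97M-V/def2-TZVP//B3LYP-D3(BJ)/def2-SVP in the gas phase, came out 1.3 kcal/mol too large, which counts as a hit.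

Now the transition states themselves. Charges are IAO charges and bond orders are Wiberg bond orders in the IAO basis, at B3LYP-D3(BJ)/def2-SVP. The transition state is early in both members. The bonds to ask about are C1-C5, on the carbon with the group, and C8-C3, at the other diene end. C8-C3 and C1-C5 are about equally far along at the transition state of the methylsulfonyl member. As for how evenly the bonds change in each member, the synchronicity at the transition state of the methyl member, 0.90, is smaller than that at the transition state of the methylsulfonyl member, 0.99. The two members are about the same in the mean share of their change in bond order that the two forming bonds have made, the charge on C8 and the charge on C3, all at the transition state.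

Two reacting atoms remain, the pair joined by the new C1-C5 bond. At the carbon that carries the group, the charge on C1 at the transition state of the methyl member, -0.06 e, is more positive than that at the transition state of the methylsulfonyl member, -0.33 e. Across the forming bond, the charge on C5 at the transition state of the methyl member, -0.22 e, is more negative than that at the transition state of the methylsulfonyl member, -0.19 e.

At the end of the step, the reaction energy in electronic energy between the separate, relaxed molecules of the two sides at ωB97M-V/def2-TZVP//B3LYP-D3(BJ)/def2-SVP in the gas phase for the methyl member, -45.3 kcal/mol, and that for the methylsulfonyl member, -46.2 kcal/mol, are about the same. A second reading of the two barriers closes the comparison. The barrier in electronic energy above the separated molecules at B3LYP-D3(BJ)/def2-SVP in the gas phase for the methylsulfonyl member, 5.3 kcal/mol, is higher than that for the methyl member, 4.1 kcal/mol.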